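`CC(C)(C)[C@H:8]1[CH:2]=[CH:9][CH2:1][O:4][C:5]1=O`

A tert-butyl group sits on C8, next to the carbonyl carbon C5, and the other reacting carbon, C1, is a methylene group bonded to the ring oxygen O4. The step as drawn is `CC(C)(C)[C@H:8]1[CH:2]=[CH:9][CH2:1][O:4][C:5]1=O>>CC(C)(C)/[CH:8]=[CH:2]\[CH:9]=[CH2:1].O=[C:5]=[O:4]`. As drawn, from left to right, this step is a retro-hetero-Diels-Alder loss of carbon dioxide from a 3,6-dihydro-2-pyranone to a diene. On the left stands one molecule, `CC(C)(C)[C@H:8]1[CH:2]=[CH:9][CH2:1][O:4][C:5]1=O`, a six-membered cyclic ester with one carbon-carbon double bond in the ring. On the right stand two molecules: the open-chain diene `[CH2:1]=[CH:9]/[CH:2]=[CH:8]\C(C)(C)C` and carbon dioxide, `O=[C:5]=[O:4]`. Two bonds break, C8-C5 and C1-O4. The atoms C5 and O4, bonded to each other in the ring, leave as one unit, and the carbonyl oxygen on C5 becomes the second oxygen of carbon dioxide. Between no pair of atoms does a bond arise that was absent on the left. C8-C2 rises to a double bond, C9-C1 rises to a double bond, and O4-C5 rises to a double bond, while C2-C9 drops to a single bond. The stereocentre at C8 in the reactant is gone in the diene, where the tert-butyl group and C9 lie on the same side of the C8-C2 double bond, a Z arrangement. C1, a ring methylene on the left, is the terminal methylene of the diene on the right. A single level serves throughout, B3LYP-D3(BJ)/def2-SVP in the gas phase, for geometries and harmonic frequencies too; both reaction energies are differences between the separate, relaxed molecules of the two sides, product side less reactant side; in this class one molecule becomes two. This step's reaction energy: 4.5 kcal/mol in electronic energy, 0.5 kcal/mol with zero-point energy; the correction is -4.0 kcal/mol. Splitting one molecule into two turns some vibrations into free motion; each vibration holds zero-point energy even at absolute zero, and the product side carries less of that energy. Over 8,144 computed steps of every class in which one molecule becomes two (up to 24 non-hydrogen atoms), around a median of -3.8 kcal/mol, four in five of the corrections lie from -5.0 kcal/mol to -2.4 kcal/mol; where no class is known, take 3.8 kcal/mol off the electronic reaction energy and keep a margin of 1.4 kcal/mol. In this class by itself 492 steps are counted: a median correction of -3.6 kcal/mol, with four in five from -3.9 kcal/mol to -3.3 kcal/mol; this step's own correction lies under that range. To estimate the reaction energy with zero-point energy of a further step of this class, take 3.6 kcal/mol off its electronic reaction energy and allow 0.3 kcal/mol, as far as that range reaches from the median; what the margin covers is the correction's spread, not the error of a reaction energy. Worked on this step, the rule by the count of molecules gives 0.7 kcal/mol; computed: 0.5 kcal/mol; 0.2 kcal/mol apart, inside the count's margin of 1.4 kcal/mol. With the class's median instead, 4.5 kcal/mol less 3.6 kcal/mol makes 0.9 kcal/mol, 0.4 kcal/mol away from the computed 0.5 kcal/mol, outside the class's margin of 0.3 kcal/mol; of the two the rule by the count of molecules lands nearer.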